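`[C-:5]#[O+:2].N/C=[CH:4]/[NH:6]O`

On seeing the two structures, the forecaster pictured the carbon of the small partner wedging itself into a single bond of the other. It reasoned that C5 would bind to C4 and to N6 in one act. The forecaster pictured a tight ring of C4, C5 and N6 at the saddle point.

What would set the price of such an insertion? The forecaster reasoned that one sigma bond would have to be given up inside that tight ring. It thought that the new carbonyl group would pay back only at the product end. The barrier was therefore expected to stand above those of simple nucleophilic additions.

Where would the saddle point lie on the way from reactants to product? The forecaster argued that the energy released should pull it toward the reactant side, and it judged that the stretch needed in N6-C4 would hold it back. Its committed answer was that the transition state would be central. The forecaster pictured C5-C4 as partly made there, and it pictured N6-C4 as clearly stretched from its resting length.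

Now the structures as drawn. To name the players, partner A is `[C-:5]#[O+:2]`, which bears O2 and C5, and partner B is `N/C=[CH:4]/[NH:6]O`, which bears C4 and N6. The whole change is `[C-:5]#[O+:2].N/C=[CH:4]/[NH:6]O>>N/C=[CH:4]/[C:5](=[O:2])[NH:6]O`. C5-C4 forms and N6-C5 forms, while N6-C4 breaks. In the product C5 stands between C4 and N6 and keeps O2 as a carbonyl oxygen. At the saddle point three of the four labelled atoms, C4, C5 and N6, make up a ring, and C5-O2 lies outside it.

How close has C5 come to C4? The optimised saddle point has a C5-C4 distance of 1.70 Å at the transition state, against a C5-C4 distance of 1.46 Å at the product end of the path. On that distance, the blind forecast of 1.95 Å for C5-C4 at the transition state is 0.25 Å longer than the calculated value.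

How far has the old bond been pulled apart? The path starts with an N6-C4 distance of 1.42 Å at the reactant end of the path and reaches an N6-C4 distance of 1.73 Å at the transition state. The forecast of 1.75 Å for N6-C4 is 0.02 Å longer than the calculated value and counts as a hit.

What of the third side of the ring? There the calculation finds an N6-C5 distance of 1.50 Å, and N6-C5 at the transition state, 1.50 Å, is shorter than N6-C4, 1.73 Å.

Lengths are one gauge and bond orders another. For these, by bond order is meant the Wiberg bond order in the IAO basis, by charge the IAO charge, at B3LYP-D3(BJ)/def2-SVP. Bond by bond, C5-C4 has made 60% of its change in bond order at the transition state, N6-C5 has made 78% of its change in bond order and N6-C4 has made 47% of its change in bond order. For the carbonyl bond outside the ring the same analysis gives a bond order of 1.62 for C5-O2. Over the ring, on average the three forming and breaking bonds stand at 62% of their change in bond order. As to the place of the saddle point on the path, the blind forecast that the transition state would be central does not hold: this is a late transition state.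

Does charge move between the molecules? In the computed structure partner A has taken up 0.37 e of charge at the transition state. The frontier orbitals give the setting for that flow: the gap from the HOMO of partner B to the LUMO of partner A at B3LYP-D3(BJ)/def2-SVP, 3.9 eV, is smaller than the gap from the HOMO of partner A to the LUMO of partner B at B3LYP-D3(BJ)/def2-SVP, 11.7 eV.

What remains is the height of the climb. A word on the convention comes before it: what follows is electronic energy at M06-2X/def2-TZVP on geometries from B3LYP-D3(BJ)/def2-SVP in the gas phase wherever nothing else is named, with each barrier counted from the complex of the two partners. The end of the path lies at a reaction energy of -27.6 kcal/mol in electronic energy between the minima at the two ends of the path at M06-2X/def2-TZVP//B3LYP-D3(BJ)/def2-SVP in the gas phase. How is the cost shared between the two molecules? Bending each into its shape at the saddle point has its own price, and the electronic distortion energy of partner A at B3LYP-D3(BJ)/def2-SVP in the gas phase, 12.5 kcal/mol, is smaller than that of partner B, 44.9 kcal/mol. Between the bent molecules stands an electronic interaction energy of 6.0 kcal/mol between the two distorted partners at the transition state at B3LYP-D3(BJ)/def2-SVP in the gas phase. From another starting point the computation has a barrier of 63.5 kcal/mol in electronic energy above the separated molecules at B3LYP-D3(BJ)/def2-SVP in the gas phase. The climb itself comes out as a barrier of 76.9 kcal/mol in electronic energy above the complex of the two partners at M06-2X/def2-TZVP//B3LYP-D3(BJ)/def2-SVP in the gas phase. Here the blind forecast of 38.0 kcal/mol for the barrier in electronic energy above the complex of the two partners at M06-2X/def2-TZVP//B3LYP-D3(BJ)/def2-SVP in the gas phase lies 38.9 kcal/mol under the calculated value.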